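The forecaster could see the structures, the bonds that change, the level and the medium. It could see no number of the calculation. I start where it started, with the reaction as drawn: `C[N+](/[CH:3]=[N:6]\[C-:9](C)C)=[CH:2]\O>>CN1[CH:3]=[N:6][C:9](C)(C)[CH:2]1O`.

I read the left side along the chain. C9 bears two methyl groups and the formal negative charge. C9 is joined to N6. N6 is double-bonded to C3. C3 is joined to the nitrogen with the formal positive charge. That nitrogen bears a methyl group and a double bond to C2. C2 carries the hydroxyl group. That makes five atoms in the chain, from end to end.

On the right side the two ends are joined. C9-C2 forms. The drawn product `CN1C=NC(C)(C)C1O` holds a five-membered ring. The product as drawn has no formal charges. So the drawing alone gives one new bond.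

Now I follow the forecaster. The forecaster reasoned that C9 would be a strong nucleophile, mistakenly assuming weak delocalization into the imine, though in this 2-azaallyl unit the charge is strongly delocalized. It reasoned that C2 would be strongly electrophilic as the end of an iminium, and that the hydroxyl group would not remove that. The forecaster argued that the charges already present would be quenched as the bond formed. It judged that a charge-separated species would sit very high above the neutral cyclic product in the gas phase. The forecaster concluded that the closure would be strongly downhill. It expected the twist that brings C9 toward C2 to cost little. It expected the barrier to be easy to cross. It expected the forming bond C9-C2 to be still long at the transition state. It expected that transition state to be early, with the two ends only beginning to pyramidalize.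

I stop reasoning from the drawing here and go to the calculation. I fix the terms before any energy: energies are given in electronic energy at M06-2X/def2-TZVP//B3LYP-D3(BJ)/def2-SVP in the gas phase, unless something else is named, and a barrier is counted from the minimum at the reactant end of the path. Next comes the shape of the route: the path has a single stage. I take the two ends of that path. Between them the calculation has a reaction energy in electronic energy between the minima at the two ends of the path at M06-2X/def2-TZVP//B3LYP-D3(BJ)/def2-SVP in the gas phase that comes to -59.0 kcal/mol.

How high is the pass between them? Keeping the structures of the saddle point and of the minima on both sides as B3LYP-D3(BJ)/def2-SVP gave them, the barrier in electronic energy above the minimum at the reactant end of the path in the gas phase is 26.6 kcal/mol at B3LYP-D3(BJ)/def2-SVP, 23.6 kcal/mol at ωB97M-V/def2-TZVP and 25.3 kcal/mol at M06-2X/def2-TZVP. The blind forecast of 6.0 kcal/mol for the barrier in electronic energy above the minimum at the reactant end of the path at M06-2X/def2-TZVP//B3LYP-D3(BJ)/def2-SVP in the gas phase lies 19.3 kcal/mol under the calculated value.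

I move to the new bond. I begin with the finished bond: a C9-C2 distance of 1.57 Å at the product end of the path. The optimised structure of the transition state has a C9-C2 distance of 2.59 Å at the transition state. The forecast of 2.35 Å for C9-C2 is 0.24 Å shorter than the calculated value.

I need one more convention: bond orders are Wiberg bond orders in the IAO basis and charges are IAO charges, at B3LYP-D3(BJ)/def2-SVP. I check the two ends of the new bond. One end carries 0.13 e on C9 at the reactant end of the path, then -0.08 e on C9 at the transition state. The other end carries -0.05 e on C2 at the reactant end of the path, then 0.20 e on C2 at the transition state.

How far have the bonds come? The transition state carries C9-C2 with a bond order of 0.24, C9-N6 with a bond order of 1.31 and C3-N6 with a bond order of 1.66. C9-C2 has made 12% of its change in bond order. As for the position of the transition state on the path, the blind forecast that the transition state would be early holds: the saddle point is early.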